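The step `C[C:3](=O)[O:9]/[C:8](CO)=[CH:7]\C>>C[C:3](=O)[CH:7](C)[C:8](CO)=[O:9]` starts from an enol acetate. On the acetyl side, the carbonyl carbon C3 bears a methyl group and a doubly bonded oxygen and is singly bonded to O9. On the enol side, O9 is singly bonded to C8, which carries a hydroxymethyl group and is doubly bonded to C7, and C7 bears a methyl group and one hydrogen. In this step, as in every member of its class, a carbon-carbon bond forms, a carbon-oxygen bond breaks, a carbon-oxygen single bond becomes a double bond and a carbon-carbon double bond becomes a single bond; the members are steps that start from one molecule, all from a public data set and recomputed here. For the class it counts which bonds change and which of them share an atom, nothing else in the molecule; no member has more than 10 non-hydrogen atoms. Here the new carbon-carbon bond is C7-C3, which forms between the alkene carbon bearing the methyl group and the acetyl carbon. The two atoms it joins are separated in the reactant by C8 and O9 along the chain. The bond that breaks is C3-O9, the single bond from the acetyl carbon to the enol oxygen. C8-O9 rises to a double bond, and C7-C8 drops to a single bond. At the saddle point C3, O9, C8 and C7 form a ring of four atoms. The product `C[C:3](=O)[CH:7](C)[C:8](=[O:9])CO` is a diketone: C7 now bears the acetyl group, and C8 is a ketone carbon with O9 as its carbonyl oxygen. Electronic energies in the gas phase, barriers from the minimum at the reactant end of the path; both levels on geometries from B3LYP-D3(BJ)/def2-SVP. The barrier of this step: 48.6 kcal/mol at M06-2X/def2-TZVP; 46.2 kcal/mol at ωB97M-V/def2-TZVP; the move, -2.4 kcal/mol. In its class, 82 steps computed alike, the same change comes to -3.0 kcal/mol in the median and to between -3.8 kcal/mol and -1.1 kcal/mol in eight of ten: this step lies inside that span. Add the class's median to a barrier at M06-2X/def2-TZVP: in eight of ten or more of these steps the sum lay within 1.9 kcal/mol of the barrier at ωB97M-V/def2-TZVP; on a next step of the class allow for as much. If nothing is added, this step's barrier at M06-2X/def2-TZVP is 2.4 kcal/mol off the one at ωB97M-V/def2-TZVP; the class's median added gives a sum of 45.6 kcal/mol, 0.6 kcal/mol away: within the allowance. This step belongs to the 82 steps counted.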